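How does this ring come apart, and which of its bonds goes when?

Let us take it slowly and begin at the reactant end of the path, with the ring as drawn: `N#C[C:6]1=[C:1](c2ccncc2)[O:3][C:8](=[O:10])[C:2]1=[O:4]`. Read the labels round the ring and you meet five atoms: C6, C1, O3, C8 and C2. C6 carries the cyano group and is double-bonded to C1. C1 carries the pyridine ring and is single-bonded to O3. O3 is bonded to C8, C8 carries O10 as a carbonyl oxygen, and C8 is bonded to C2, which carries O4 in the same way and closes the ring at C6.

Now write the whole step beside it: `N#C[C:6]1=[C:1](c2ccncc2)[O:3][C:8](=[O:10])[C:2]1=[O:4]>>N#C[C:6]([C:1](c1ccncc1)=[O:3])=[C:2]=[O:4].[C-:8]#[O+:10]`. As drawn, from left to right, this step is a loss of carbon monoxide from a furan-2,3-dione to an alpha-oxoketene.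

Compare the two sides atom by atom. Two bonds break, O3-C8 and C8-C2, and both belong to C8, so C8 leaves with O10 as `[C-]#[O+]`, and C8-O10 rises to a triple bond. The remaining atoms stay in one molecule, `N#C[C:6](=[C:2]=[O:4])[C:1](=[O:3])c1ccncc1`. In that molecule O3-C1 rises to a double bond, C2-C6 rises to a double bond, and C6-C1 drops to a single bond. The cyano group and the pyridine ring stay on C6 and C1.

That much the drawings tell you. What they leave open is the route, and for that we walk along the path. One convention for the walk: what follows is electronic energy at B3LYP-D3(BJ)/def2-SVP in the gas phase, with each barrier counted from the minimum at the reactant end of the path, wherever nothing else is named. And one for the bonds: the bond orders are of Wiberg's kind, in the IAO basis and the charges are IAO charges.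

Keep your eye on C8 and its two ring bonds, O3-C8 and C8-C2: 1% of the way along the stretch of the path in which the bonds change, the electronic energy at B3LYP-D3(BJ)/def2-SVP in the gas phase lies 6.5 kcal/mol above the minimum at the reactant end of the path; O3-C8 measures 1.48 Å (bond order 0.86), C8-C2 measures 1.59 Å (0.85).

Do O3-C8 and C8-C2 change together or one after the other? Along the path O3-C8 changes before C8-C2. O3-C8 is half changed at 24% of the stretch of the path in which the bonds change, and C8-C2 is half changed at 45% of that stretch. The path has a single stage.

Where does the transition state lie? 57% of the stretch of the path in which the bonds change lies before the transition state. How high does the energy stand there? The calculation gives a barrier that comes to 31.3 kcal/mol above the minimum at the reactant end of the path, in electronic energy at B3LYP-D3(BJ)/def2-SVP in the gas phase. Beside that stands a barrier that comes to 28.1 kcal/mol above the minimum at the reactant end of the path, in electronic energy at ωB97M-V/def2-TZVP//B3LYP-D3(BJ)/def2-SVP in the gas phase.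

Which of the two bonds has come further at that saddle point? At the transition state, C8-C2 is less advanced than O3-C8. And is this transition state early or late? Early or late is judged here by the bond orders: on average the two breaking bonds have come 75% of their way at the transition state (early under 40%, late over 60%), which makes it late; the place on the way, in per cent of the stretch, is a second measure.

Now look at O3-C8 and C8-C2 once more: 74% of the way along the stretch of the path in which the bonds change, the electronic energy at B3LYP-D3(BJ)/def2-SVP in the gas phase lies 30.5 kcal/mol above the minimum at the reactant end of the path; O3-C8 measures 2.34 Å (bond order 0.10), C8-C2 measures 2.40 Å (0.15). At 74% of that stretch the path is not yet at its end: the energy there lies 8.0 kcal/mol above the minimum at the product end of the path. The step as a whole comes to a 22.5 kcal/mol reaction energy between the minima at the two ends of the path, in electronic energy at B3LYP-D3(BJ)/def2-SVP in the gas phase. This step's reaction energy is better taken from ωB97M-V/def2-TZVP, which on the same geometries gives +13.9 kcal/mol.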